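What can be read off the drawing alone? In the reactant `C/[C:4](O)=[C:3](/N)[CH2:2][NH:5]C` the methylamino nitrogen N5 is bonded to the methylene carbon C2. C2 is joined to C3, which carries an amino group and is double-bonded to C4. C4 bears a hydroxyl group and a methyl group. In the product `C[C:4](O)([C:3](N)=[CH2:2])[NH:5]C` the nitrogen stands on C4 beside that hydroxyl and that methyl, and C2 is a terminal methylene end. So N5-C4 forms and C2-N5 breaks. C4-C3 drops to a single bond and C2-C3 rises to a double bond. No hydrogen changes its place. The reacting atoms N5, C2, C3 and C4 form a ring of four atoms at the transition state.

What would somebody think who has only these structures? The forecaster reasoned that a shift of a saturated group across three carbons is a disfavoured kind of process. It thought that the lone pair on nitrogen could not bridge both ends well at once. The forecaster judged that coming apart into a pair of ions would also be costly with nothing around to support the charges. A barrier above that of a simple addition or proton transfer was therefore expected. The forecaster argued that the nitrogen should loosen from C2 before it could reach C4, so the breaking bond would run ahead of the forming one. Both changes were expected to belong to one motion through one saddle point. The forecaster assumed that reactant and product would differ little in stability, so the saddle point should lie near the middle of the path.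

Before any number is worth reading, what does it refer to? Here energies are given in electronic energy at B3LYP-D3(BJ)/def2-SVP in the gas phase, unless something else is named, and a barrier is counted from the minimum at the reactant end of the path. For the bonds, the bond orders are of Wiberg's kind, in the IAO basis and the charges are IAO charges.

Now the path itself, starting from the reactant end. Where does the nitrogen stand between its two carbons in the opening part of the stretch? The calculation finds that at 26% of the stretch of the path in which the bonds change the electronic energy at B3LYP-D3(BJ)/def2-SVP in the gas phase is 59.7 kcal/mol above the minimum at the reactant end of the path, with N5-C4 at 1.90 Å (bond order 0.39), C2-N5 at 1.54 Å (0.92).

How high is the top? The path's own summit shows a barrier in electronic energy above the minimum at the reactant end of the path at B3LYP-D3(BJ)/def2-SVP in the gas phase that comes to 68.4 kcal/mol. A second functional on the same geometries yields a barrier in electronic energy above the minimum at the reactant end of the path at ωB97M-V/def2-TZVP//B3LYP-D3(BJ)/def2-SVP in the gas phase that comes to 67.8 kcal/mol. On the height, the blind forecast of 47.0 kcal/mol for the barrier in electronic energy above the minimum at the reactant end of the path at B3LYP-D3(BJ)/def2-SVP in the gas phase lies 21.4 kcal/mol under the calculated value.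

Where on the stretch does that summit lie? The blind forecast that the transition state would be central holds: judged by how far the bond changes have come, the transition state is central.

Which of the two bonds to nitrogen is further on there? As to the sequence, the forecast that C2-N5 would change before N5-C4 along the path does not hold: along the path C2-N5 lags behind N5-C4.

Is there any pause on the way? Regarding the form of the profile: the forecast that the path would run in one stage holds: the path runs in one stage.

What remains is the product end, where the question is how much is left of the old link to C2. Close to the end of the stretch, at 97% of the stretch of the path in which the bonds change the electronic energy at B3LYP-D3(BJ)/def2-SVP in the gas phase is 29.2 kcal/mol above the minimum at the reactant end of the path, with N5-C4 at 1.52 Å (bond order 0.93), C2-N5 at 2.40 Å (0.04).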